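Hydrogen member: `C[C:7](C)=[O+:5][O-:1].C[OH:9]>>C[C:7](C)([O:5][OH:1])[O:9]C`

Formyl member: `O=CC[C:7](CC=O)=[O+:5][O-:1].C[OH:9]>>C[O:9][C:7](CC=O)(CC=O)[O:5][OH:1]`

One class holds both reactions shown: taken from left to right as drawn, either one is an addition of the O-H bond of a single water or alcohol molecule across a carbonyl oxide, computed in the gas phase.

Same in both: two separate molecules on the left-hand side, a carbonyl oxide and methanol, and one molecule on the right-hand side. In the carbonyl oxide, C7 is double-bonded to O5, and O5 is bonded to the terminal O1; O5 carries the positive formal charge, O1 the negative one. In methanol, H9 is bonded to O9. On the right-hand side, C7 has single bonds to both O9 and O5, the chain of O5 and O1 ends in H9, and the formal charges are gone.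

Bond changes, noted once for both members: C7-O9 forms, O1-H9 forms, O9-H9 breaks, and C7-O5 drops to a single bond.

Now the group that changes. The hydrogen member has two methyl groups on C7. In the formyl member, each of those two carbons is a methylene carbon, and a formyl group stands where the hydrogen member has a hydrogen. That makes two formyl groups, one on each arm. Each is on an atom next to C7, and its own carbon is one atom removed from C7. The position is the same on the left-hand side and the right-hand side.

The four reaction energies are electronic energies, computed at B3LYP-D3(BJ)/def2-SVP; one definition serves both members: right-hand side less left-hand side, taken between the separate, relaxed molecules of the two sides; structures are not part of the comparison: reactants and products are the gas-phase ones in both media; a difference of 1.0 kcal/mol or less is too close to call; above that, the lower reaction energy is the more negative or less positive one.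

In the gas phase the hydrogen member shows a reaction energy of -43.7 kcal/mol, the formyl member one of -45.5 kcal/mol; the two differ by 1.8 kcal/mol, with the formyl member the lower.

For the reaction energy in a conductor-like polarizable continuum model of acetonitrile the calculation returns -36.3 kcal/mol for the hydrogen member and -36.6 kcal/mol for the formyl member: too close to call, the difference being 0.3 kcal/mol.

Run the formyl member's reaction forwards and the hydrogen member's backwards, on paper: the energy of that exchange is the formyl member's reaction energy less the hydrogen member's.

The shifts from the gas phase to the conductor-like model of acetonitrile are +7.4 kcal/mol (the hydrogen member) and +8.9 kcal/mol (the formyl member); with its sign, the difference is -1.8 kcal/mol before and -0.3 kcal/mol after the change, 1.5 kcal/mol apart.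

From 95 reactions of this class 132 pairs were formed and counted: a reaction energy shifts by 6.8 kcal/mol in the median, a difference by 0.6 kcal/mol (sizes only); eight in ten differences change by 1.6 kcal/mol at most; for the 87 pairs that can be ranked in the gas phase, the ranking in the conductor-like model of acetonitrile is the same in 79, reversed in none and too close to call in 8; this pair is part of that count.

In the case of one more pair from this class, estimate the difference in the conductor-like model of acetonitrile by the one in the gas phase; eight times out of ten the two lie within 1.6 kcal/mol; of the 87 ranked pairs the ranking survives in 79; one reaction energy alone shifts by 6.8 kcal/mol in the median, at least double the 0.6 kcal/mol of a difference; the accuracy of the continuum model is not what these counts test.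

In this pair the difference changes by 1.5 kcal/mol, within the rule's 1.6 kcal/mol; the formyl member lies lower in the gas phase, while in the conductor-like model of acetonitrile no lower member can be named.

How often such an estimate holds was counted on some computed cases of the class; for further cases it may hold less often.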